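How high is the barrier that stands between this copper complex and its insertion product? The drawing gives both ends of the path, with labels that follow each atom through it: `C=C1C(c2cc[c:4]([Br:2])cc2)=CC(=O)N1c1ccc(OC)cc1.[Cu:1]<-1(<-[n]2c(-c3cccc[n]31)cccc2)[N:3]1C(CCC1)=O>>[Cu:1]<-1([N:3]2CCCC2=O)([c:4]2ccc(cc2)C2C(N(C(=O)C=2)c2ccc(OC)cc2)=C)([Br:2])<-[n]2ccccc2-c2[n]1cccc2`. The step is an oxidative addition of an aryl halide to a neutral copper complex. At the start the two drawn molecules lie together as one complex. The neural network potential OrbMol v2 gave both geometries and energies. In the starting complex Cu1 holds bipyridine and a deprotonated pyrrolidinone. The partner is an aryl bromide: Br2 sits on C4 of a benzene ring, and the para carbon of that ring carries a five-membered lactam, with a methylidene group on the ring carbon beside its nitrogen and a methoxyphenyl group on that nitrogen. An arrow in the drawing is a bond whose two electrons come from the ligand. In the end structure, Cu1 carries N3, C4, Br2 and both bipyridine nitrogens. By the drawing, Cu1-C4 and Cu1-Br2 form, and C4-Br2 breaks.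

The forecaster was given the drawing, the kind of step, the method and a note on the starting form, and no number. The forecaster began at the metal: an electron-rich copper centre with a filled d shell, whose neutral chelate gave electrons and accepted few, while the anionic pyrrolidinone nitrogen N3 pushed the filled metal orbitals upward and made insertion possible. It still judged the step difficult and uphill, for copper gives up further electrons only reluctantly. The para lactam, a mild acceptor, lowered the carbon-bromine antibonding orbital a little without changing the character of the step, and bromide seemed a reasonable leaving group. It reasoned that in the gas phase nothing assisted the charge shift from metal to bromine, and that the dispersion contact of the arene lying beside the complex had to be given up as the geometry tightened. The crowded product, holding aryl, bromide, amidate and bipyridine, seemed unable to repay the broken C4-Br2 bond and the oxidation cost through its new Cu1-C4 and Cu1-Br2 bonds. From an uphill step the forecaster expected a late saddle point, with Cu1-C4 almost formed, C4-Br2 clearly stretched and Br2 kept in contact with the metal through a three-centred approach.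

The calculation then supplied the path itself. OrbMol v2 aims to copy ωB97M-V/def2-TZVPD; a small network trained at this level on like steps corrected the electronic energies. All three points were computed with paired spins, as a singlet. Gas-phase electronic energy is meant, measured from the first minimum. The path climbs to a saddle point 28.6 kcal/mol above the start. The start is one located arrangement of the partners, in one conformer, which need not be the lowest. The guess for the barrier, 29.0 kcal/mol, came out 0.4 kcal/mol too high. At the start the aryl halide lies beside the complex and is not bound to Cu1, so the barrier holds its whole approach. The electronic energies hold no zero-point energy. Counted from the start, the final form is 20.2 kcal/mol higher. On the end minus the start the forecaster offered 11.0 kcal/mol, which is 9.2 kcal/mol too low. From the second minimum the path requires 8.4 kcal/mol for the reverse step.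

The bonds at the metal trace the same path. C4-Br2 goes from 1.90 Å through 2.24 Å in the transition structure to 3.14 Å. The guess for C4-Br2 at the saddle, 2.22 Å, turned out 0.02 Å too short. Cu1-C4 is 2.03 Å at the saddle point and 1.89 Å in the second minimum. For Cu1-C4 in the transition state the guess was 2.00 Å, 0.03 Å too short. Cu1-Br2 is 2.37 Å in the transition structure and 2.36 Å in the second minimum. At the transition state Cu1-N3 is 1.96 Å, in the second minimum 1.89 Å. The angle C4-Cu1-Br2 is 61° at the saddle point and 94° in the second minimum, and the angle N3-Cu1-C4 goes from 100° at the transition state to 81° in the second minimum. At the end of the path, Cu1 holds the aryl ring, bromide, the lactam nitrogen and the bipyridine together. Just this one step of the cycle was calculated.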